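What barrier does this step have in two kinds of calculation, and what can I carry over to a next step of its kind?

Good question, and the place to start is what the drawing puts on and around the reacting atoms: `C1CC([C:7](=[O:2])[SiH3:8])C1>>C1CC([C:7][O:2][SiH3:8])C1`. The step drawn here, read from left to right, is a 1,2-shift of silicon from carbon to oxygen in an acylsilane.

The reacting atoms are C7, O2 and Si8. In the reactant, C7 has three neighbours and no hydrogen: O2 through a double bond, Si8 through a single bond, and one carbon of a ring. That ring is a cyclobutane, with four carbons, three of them methylene groups. The fourth ring carbon bears one hydrogen and the acyl group, and it is the atom directly next to C7. Silicon Si8 carries three hydrogens besides C7, and nothing else sits on it. Oxygen O2 is terminal, with C7 as its only partner. Neither side of the drawing carries a formal charge, and both sides hold the same atoms, which makes the step an isomerisation.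

Now read across the arrow. Three bonds change, all among the labelled atoms. Si8-O2 forms. Si8-C7 breaks. C7-O2 drops to a single bond. The cyclobutane is drawn intact on both sides, and its ring bonds stand on neither side of the list of changes. What is new in the product is the silicon-oxygen bond: O2 now links C7 and Si8, Si8 keeps its three hydrogens, and C7 bears two bonds as drawn, one to O2 and one to the ring carbon.

Electronic energies in the gas phase, barriers from the reactant at its lowest located minimum; both levels on geometries from B3LYP-D3(BJ)/def2-SVP. 37.0 kcal/mol at B3LYP-D3(BJ)/def2-SVP, 29.7 kcal/mol at ωB97M-V/def2-TZVP: this step's barrier moves by -7.3 kcal/mol between the two. The class's own record, 81 steps computed alike: a median move of -7.1 kcal/mol, eight of ten from -7.7 kcal/mol to -6.7 kcal/mol: this step lies inside that span. In eight of ten or more of these steps the class's median, added to the barrier at B3LYP-D3(BJ)/def2-SVP, gave the barrier at ωB97M-V/def2-TZVP to within 0.6 kcal/mol: on a next step of the class computed alike allow for that much. On this step itself 37.0 kcal/mol with the median added gives 29.9 kcal/mol, 0.2 kcal/mol from the 29.7 kcal/mol at ωB97M-V/def2-TZVP: within that allowance; taken as it is, the barrier at B3LYP-D3(BJ)/def2-SVP misses that at ωB97M-V/def2-TZVP by 7.3 kcal/mol; this step is itself among the 81 steps counted.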